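Two bonds have to be made in `FC(F)(F)[C:4]#[N+:5][S-:9].CN(c1ccccc1)[C:8]#[N:1]>>CN(c1ccccc1)[c:8]1[s:9][n:5][c:4](C(F)(F)F)[n:1]1`: C4-N1 and S9-C8. No bond breaks as drawn; C4-N5 and N1-C8 stand as triple bonds on the left and as ring bonds on the right. The step drawn here, read from left to right, is a 1,3-dipolar cycloaddition of a nitrile sulfide to a nitrile. Partner A is `FC(F)(F)[C:4]#[N+:5][S-:9]`, which bears C4, N5 and S9, and partner B is `CN([C:8]#[N:1])c1ccccc1`, which bears N1 and C8. The trifluoromethyl group sits on C4, and S9 hangs on N5. C8 carries a nitrogen bearing a methyl and a phenyl group. The product holds a five-membered ring.

Open questions for the path. Do C4-N1 and S9-C8 grow in the same stretch, or does one run ahead? How long are they at the transition state? Which partner supplies electrons, what does bending each partner cost, and how high is the climb?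

Start with the shape of the path. Bond orders are Wiberg bond orders in the IAO basis and charges are IAO charges, at B3LYP-D3(BJ)/def2-SVP. The path has a single stage, and along the path C4-N1 changes before S9-C8.

Now the geometry. The optimised transition state has 1.96 Å for C4-N1 and 3.04 Å for S9-C8 at the transition state. For scale, the ring ends up with C4-N1 at 1.36 Å at the product end of the path and S9-C8 at 1.77 Å. Back at the transition state, the calculation finds a bond order of 0.35 for C4-N1 at the transition state and a bond order of 0.13 for S9-C8. The two drawn triple bonds carry a bond order of 2.17 for C4-N5 and a bond order of 2.50 for N1-C8. How far along is that? C4-N1 has made 27% of its change in bond order, and S9-C8 has made 12% of its change in bond order. The two forming bonds have made 20% of their change in bond order on average, and the transition state is early.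

Which partner gives electrons? Partner B has given up 0.14 e of charge at the transition state, and partner A has taken up 0.14 e of charge at the transition state.

Energies next: barriers are counted from the separated molecules; unless something else is named they are given in electronic energy, in the gas phase, at ωB97X-D/def2-SVP//B3LYP-D3(BJ)/def2-SVP. What does it cost to bend each partner into shape? The electronic distortion energy of partner B at B3LYP-D3(BJ)/def2-SVP in the gas phase, 2.9 kcal/mol, is smaller than that of partner A, 13.7 kcal/mol. Against that stands an electronic interaction energy of -14.9 kcal/mol between the two distorted partners at the transition state at B3LYP-D3(BJ)/def2-SVP in the gas phase.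

How high is the climb? The calculation gives a 4.5 kcal/mol barrier in electronic energy above the separated molecules at ωB97X-D/def2-SVP//B3LYP-D3(BJ)/def2-SVP in the gas phase. And where does the step end? It ends with a -73.7 kcal/mol reaction energy in electronic energy between the separate, relaxed molecules of the two sides at ωB97X-D/def2-SVP//B3LYP-D3(BJ)/def2-SVP in the gas phase.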